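The forecaster thought first of a ring with a carbon dioxide unit built into it. Here is the step as drawn: `O=[C:6]1[CH2:7][C:5](Br)=[C:1](C(F)(F)F)[CH2:4][O:9]1>>O=[C:6]=[O:9].FC(F)(F)[C:1]([C:5](Br)=[CH2:7])=[CH2:4]`. The starting material is `O=[C:6]1[CH2:7][C:5](Br)=[C:1](C(F)(F)F)[CH2:4][O:9]1`, a six-membered ring. C6 is the carbonyl carbon, bonded to O9 and to the methylene C7. C5 carries the bromine, C1 carries the trifluoromethyl group, and a double bond joins the two. C4 is a methylene that closes the ring through O9. On the other side stand `O=[C:6]=[O:9]` and the diene `[CH2:7]=[C:5](Br)[C:1](=[CH2:4])C(F)(F)F`. Two bonds break, C7-C6 and C4-O9. As drawn, from left to right, this step is a retro-hetero-Diels-Alder loss of carbon dioxide from a 3,6-dihydro-2-pyranone to a diene.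

The forecaster reasoned that both of these single bonds would have to stretch hard before the new double bonds and the carbon dioxide could form. It expected the barrier to be paid for by that stretching. The bromine on C5 and the trifluoromethyl group on C1 should do little to stabilise the developing diene, and they should bring no strong lowering of the barrier. The forecaster judged C4-O9 to be the weaker of the two bonds. It expected that bond to be the more advanced at the transition state. It expected C7-C6 to be the longer of the two and also the less broken. The forecaster concluded that the transition state would be late because both bonds would have to stretch far and the carbon dioxide unit would straighten only near the end.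

Now the climb. Barriers are counted from the reactant at its lowest located minimum; unless something else is named they are given in free energy (low modes after Grimme, 1 atm), in the gas phase, at ωB97M-V/def2-TZVP//B3LYP-D3(BJ)/def2-SVP. The calculation gives a 43.4 kcal/mol barrier in free energy (low modes after Grimme, 1 atm) above the reactant at its lowest located minimum at ωB97M-V/def2-TZVP//B3LYP-D3(BJ)/def2-SVP in the gas phase. The blind forecast of 44.0 kcal/mol for the barrier in free energy (low modes after Grimme, 1 atm) above the reactant at its lowest located minimum at ωB97M-V/def2-TZVP//B3LYP-D3(BJ)/def2-SVP in the gas phase lies 0.6 kcal/mol over the calculated value and counts as a hit. For the whole step the computed balance is a reaction energy in free energy (low modes after Grimme, 1 atm) between the separate, relaxed molecules of the two sides at ωB97M-V/def2-TZVP//B3LYP-D3(BJ)/def2-SVP in the gas phase that comes to -14.9 kcal/mol. The path runs in one stage.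

Next come the two bonds that have to go. The carbon-carbon bond shows a C7-C6 distance of 1.52 Å at the reactant end of the path and a C7-C6 distance of 1.81 Å at the transition state. The forecast of 2.30 Å for C7-C6 is 0.49 Å longer than the calculated value. For the carbon-oxygen bond the optimised structures have a C4-O9 distance of 1.42 Å at the reactant end of the path and a C4-O9 distance of 2.14 Å at the transition state. The forecast of 2.10 Å for C4-O9 is 0.04 Å shorter than the calculated value and counts as a hit.

Distances alone leave the bonding out of the account, and a chemist wants that as well. By bond order is meant the Wiberg bond order in the IAO basis, by charge the IAO charge, at B3LYP-D3(BJ)/def2-SVP. The two breaking bonds carry a C7-C6 bond order of 0.57 at the transition state and a C4-O9 bond order of 0.29. The four-carbon chain carries a C7-C5 bond order of 1.32, a C1-C4 bond order of 1.48 and a C5-C1 bond order of 1.32. The departing carbon dioxide unit has an O9-C6 bond order of 1.52. O9 is the atom to watch for charge, with a charge of -0.32 e on O9 at the reactant end of the path and a charge of -0.42 e on O9 at the transition state. Its old partner C4 has a charge of -0.04 e on C4 at the reactant end of the path and a charge of -0.09 e on C4 at the transition state.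

How far along the path does all this put the saddle point? C7-C6 has made 40% of its change in bond order, and C4-O9 has made 69% of its change in bond order. The two breaking bonds have made 55% of their change in bond order on average. The blind forecast that the transition state would be late does not hold: the transition state is central.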